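The cyanomethyl member: `N#CC/[CH:9]=[S+:8]/[O-:1].FC(F)(F)[C:6]#[CH:7]>>N#CC[C@H:9]1[S:8][O:1][C:6](C(F)(F)F)=[CH:7]1`

The propyl member: `CCC/[CH:9]=[S+:8]/[O-:1].FC(F)(F)[C:6]#[CH:7]>>CCC[C@@H:9]1[S:8][O:1][C:6](C(F)(F)F)=[CH:7]1`

Taken from left to right as drawn, the one reaction is a 1,3-dipolar cycloaddition of a sulfine (a thiocarbonyl oxide) to an alkyne and so is the other.

One group differs between the two drawings: the cyanomethyl member carries a cyanomethyl group where the propyl member carries a propyl group. On the left-hand side of each reaction stand two molecules. One is the sulfine, with C9 double-bonded to S8 and S8 joined to O1, a formal plus charge on S8 and a formal minus charge on O1. The other is the alkyne, whose triple bond C7-C6 has a trifluoromethyl group on C6 and a hydrogen on C7. On the right-hand side stands one molecule, a five-membered ring of the atoms C9, S8, O1, C6 and C7, with no formal charges. Two bonds are new in it: C9-C7 forms and O1-C6 forms. C9-S8 drops to a single bond. C7-C6 is a double bond on this side, and the triple bond is gone. The differing group is bonded to C9 on both sides, so it sits directly on an atom whose bonds change: the sulfine carbon on the left, the ring carbon between S8 and C7 on the right. In the cyanomethyl member a methylene joins the cyano group to C9; in the propyl member a chain of three carbons is bonded to C9.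

Both reaction energies are defined alike: the difference between the separate, relaxed molecules of the two sides, with the left-hand side subtracted; the same structures, those optimised at B3LYP-D3(BJ)/def2-SVP, are used at both levels; neither the kind of energy nor the medium changes: each number is an electronic reaction energy in the gas phase; two reaction energies within 1.0 kcal/mol of each other are too close to call; otherwise the more negative one is named as the lower.

At B3LYP-D3(BJ)/def2-SVP the cyanomethyl member shows a reaction energy of -71.7 kcal/mol, the propyl member one of -69.2 kcal/mol, so that the cyanomethyl member lies 2.5 kcal/mol lower.

The cyanomethyl member's reaction energy at ωB97M-V/def2-TZVP amounts to -59.4 kcal/mol, the propyl member's to -56.9 kcal/mol: the cyanomethyl member is lower in reaction energy by 2.5 kcal/mol.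

The difference, the propyl member's reaction energy less the cyanomethyl member's, is itself a reaction energy: that of a formal exchange, the propyl member's reaction run forwards and the cyanomethyl member's run backwards.

As the level changes, the cyanomethyl member's reaction energy shifts by +12.3 kcal/mol, the propyl member's by +12.3 kcal/mol: the difference stays at +2.5 kcal/mol, the same to the tenth.

For this class the count runs over 566 pairs, which draw on 461 reactions: the median sizes are 11.6 kcal/mol for the shift of a reaction energy and 0.6 kcal/mol for the change of a difference; in eight pairs out of ten the change stays at 1.8 kcal/mol or less; a lower member can be named at B3LYP-D3(BJ)/def2-SVP in 435 pairs: at ωB97M-V/def2-TZVP the same member is lower in 374, the other in none, and the call is too close in 61; this pair was itself counted.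

If the pair is a new one of this class, the difference at B3LYP-D3(BJ)/def2-SVP serves as the estimate at ωB97M-V/def2-TZVP, to within 1.8 kcal/mol eight times out of ten; the lower member stays the lower in 374 of 435 pairs that can be ranked; for a single reaction energy the median shift is 11.6 kcal/mol, two times the difference's 0.6 kcal/mol or more; what is measured is the change of level, not the error of either level.

In this pair the difference is the same to the tenth at both settings, within the rule's 1.8 kcal/mol; at B3LYP-D3(BJ)/def2-SVP as at ωB97M-V/def2-TZVP, the lower reaction energy belongs to the cyanomethyl member.

How often such an estimate holds was counted on some computed cases of the class; for further cases it may hold less often.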